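What can be read off the drawings before any number is asked for? The hydrogen member starts from `O=[c:3]1[nH][cH:4][cH:8][o:7]1`, a ring of five atoms, and ends at `O=[C:3]1N[CH:4]1[CH:8]=[O:7]`. The hydroxy member starts from `O=[c:3]1[nH][c:4](O)[cH:8][o:7]1` and ends at `O=[C:3]1N[C:4]1(O)[CH:8]=[O:7]`. In both, C3-C4 forms and C3-O7 breaks, and a ring of three atoms results with an aldehyde group on C4. The one change sits on C4 itself, an atom that receives a new bond: it carries a hydrogen in one case and a hydroxy group in the other. C8 stands next to it, and O7 one atom further on.

What would one make of this from the structures alone? The forecaster reasoned that the hydroxy group would feed electron density into the flat conjugated ring and would thereby stabilise the reactant. It reasoned that this donation would leave positive character on C4. Since C4 was thought to supply electron density toward C3 in the new bond, the forecaster expected the hydroxy group to work against bond formation. It also expected the extra group to be a burden as C4 becomes tetrahedral. The forecaster expected the hydrogen member to have the lower barrier, by a moderate margin.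

To test that, a convention for the energies has to be fixed: barriers are counted from the minimum at the reactant end of the path; unless something else is named they are given in electronic energy, in the gas phase, at ωB97M-V/def2-TZVP//B3LYP-D3(BJ)/def2-SVP. On the question of which member, the blind forecast that the hydrogen member would have the lower barrier holds: the barrier in electronic energy above the minimum at the reactant end of the path at ωB97M-V/def2-TZVP//B3LYP-D3(BJ)/def2-SVP in the gas phase for the hydroxy member, 66.7 kcal/mol, is higher than that for the hydrogen member, 63.0 kcal/mol. The difference comes next: the barrier in electronic energy above the minimum at the reactant end of the path at ωB97M-V/def2-TZVP//B3LYP-D3(BJ)/def2-SVP in the gas phase of the hydroxy member lies 3.7 kcal/mol above that of the hydrogen member. The blind forecast of 3.0 kcal/mol for the gap by which the hydrogen member would lie below the other, both barriers taken in electronic energy above the minimum at the reactant end of the path at ωB97M-V/def2-TZVP//B3LYP-D3(BJ)/def2-SVP in the gas phase, came out 0.7 kcal/mol too small, which counts as a hit.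

How does each transition state look? In both members the reacting atoms form a ring of four atoms there. Before asking how far a bond has come, one has to know what is being counted: the bond orders are of Wiberg's kind, in the IAO basis and the charges are IAO charges, at B3LYP-D3(BJ)/def2-SVP. The breaking and forming bonds at C3 are the first thing to check. In the calculation, at the transition state of the hydrogen member, C3-O7 is further along than C3-C4, and at the transition state of the hydroxy member, C3-O7 is further along than C3-C4. As to position along the path, the transition state is central in both members. Set side by side, the two members are about the same in the share of its change in bond order that C3-C4 has made, the share of its change in bond order that C3-O7 has made, the charge on C3 and the charge on O7, all at the transition state. What of the substituted atom? There the charge on C4 at the transition state of the hydrogen member, -0.30 e, is more negative than that at the transition state of the hydroxy member, 0.03 e. Where does the step end? The computed end points say that the reaction energy in electronic energy between the minima at the two ends of the path at ωB97M-V/def2-TZVP//B3LYP-D3(BJ)/def2-SVP in the gas phase for the hydroxy member, 40.6 kcal/mol, is lower than that for the hydrogen member, 42.5 kcal/mol. What remains to be known is the barrier at the level of the geometries themselves. The hydrogen case shows a barrier for the hydrogen member of 61.9 kcal/mol in electronic energy above the minimum at the reactant end of the path at B3LYP-D3(BJ)/def2-SVP in the gas phase. The hydroxy case shows a barrier for the hydroxy member of 64.7 kcal/mol in electronic energy above the minimum at the reactant end of the path at B3LYP-D3(BJ)/def2-SVP in the gas phase.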